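Here is the drawing to read: `Fc1ccc([C:7]#[N+:4][O-:9])cc1.C[C:8]#[CH:6]>>C[c:8]1[o:9][n:4][c:7](-c2ccc(F)cc2)[cH:6]1`. A para-fluorophenyl ring sits on C7, a methyl group sits on C8, and C6 carries a single hydrogen. The molecule with the fluorinated ring is a nitrile oxide. Its C7 is triple-bonded to N4, N4 carries a formal plus charge and no other group, and O9, bonded to N4, carries a formal minus charge. The small partner is propyne, a terminal alkyne, with its triple bond between C6 and C8. The alkyne's two ends differ, and the drawing pairs them one way. C7-C6 forms between the aryl-bearing carbon of the nitrile oxide and the hydrogen-bearing end of the alkyne, and O9-C8 forms between the oxygen and the methyl-bearing end. Each partner gives up a triple bond to make this possible: C7-N4 drops to a double bond, and C6-C8 drops to a double bond. What is new in the product is a ring of five atoms, closed by those two new bonds. N4 and O9 now stand side by side in that ring and carry no formal charge. This reaction's class has a card (a summary in numbers, counted over reactions of one class), which rests on 42 reactions of our own computing; each is, as drawn, a 1,3-dipolar cycloaddition of a nitrile oxide to an alkyne; these reactions all pair a nitrile oxide with a terminal alkyne; for each the path counted is the one that bonds the substituted carbon of the alkyne to the oxygen end of the dipole. Energies are electronic energies at ωB97M-V/def2-TZVP//B3LYP-D3(BJ)/def2-SVP in the gas phase; a barrier counts from the separated molecules. The barriers on the card centre on a median of 11.2 kcal/mol and, for eight of ten, stay between 8.6 kcal/mol and 14.7 kcal/mol. Estimating each member by the median of all the others gives a mean absolute error of 2.3 kcal/mol, and 50% of the members come out within two kcal/mol. Made without this reaction, the estimate is 11.1 kcal/mol. Computed, this reaction's barrier comes to 14.8 kcal/mol. Held against the range that eight in ten of the card's barriers fill, this barrier lies at its upper edge, within 0.1 kcal/mol of that end. At 3.7 kcal/mol too low, the estimate's miss is larger than the card's mean error of 2.3 kcal/mol. At the saddle point, C7-C6 measures 2.10 Å to 2.21 Å in eight of ten of the card's reactions, 2.16 Å by the card's estimate and 2.21 Å in the calculation; O9-C8 measures 2.39 Å to 3.02 Å in eight of ten of the card's reactions, 2.68 Å by the card's estimate and 2.40 Å in the calculation.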